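`N#C[C:2]([CH:5]=[CH2:3])=[CH2:9].C[C:1](c1ccccc1)=[S:6]`

Which of the two new bonds feels the group on C2? I start from the drawing: `N#C[C:2]([CH:5]=[CH2:3])=[CH2:9].C[C:1](c1ccccc1)=[S:6]>>C[C@@:1]1(c2ccccc2)[CH2:3][CH:5]=[C:2](C#N)[CH2:9][S:6]1`. That is the cyano member. In the methoxy member the diene is `C=CC(=C)OC`, and the other molecule stays `CC(=S)c1ccccc1`. Nothing else differs.

I read the bonds off the structures. Two bonds form, C3-C1 and C9-S6, and a six-membered ring closes. C5-C2 rises to a double bond in the product. C1-S6, C2-C9 and C3-C5 each drop to a single bond. The varied group sits on C2, and C2 forms no new bond itself. It is bonded directly to C9, a reacting end of the diene. C5 stands between C2 and C3. So the change sits next to one reacting atom and one atom further from the other.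

Two questions are open. What does the swap do to the barrier? What does it do to the charges on the reacting atoms?

I need a convention for energies now. Unless the sentence names something else, read every energy as electronic energy at ωB97M-V/def2-TZVP on geometries from B3LYP-D3(BJ)/def2-SVP in the gas phase and every barrier as measured from the separated molecules. I take the barrier. From the cyano member to the methoxy member the barrier in electronic energy above the separated molecules at ωB97M-V/def2-TZVP//B3LYP-D3(BJ)/def2-SVP in the gas phase goes up by 1.9 kcal/mol, from 12.4 kcal/mol to 14.3 kcal/mol.

Now I look inside each transition state. Bond orders are Wiberg bond orders in the IAO basis and charges are IAO charges, at B3LYP-D3(BJ)/def2-SVP. On position along the path, the transition state is early in both members.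

The group's neighbour is C9. The bond to ask about now is C9-S6. How far has it come? The share of its change in bond order that C9-S6 has made at the transition state of the cyano member, 55%, is larger than that at the transition state of the methoxy member, 46%. Then I go to the other end of the diene, to C3-C1. The share of its change in bond order that C3-C1 has made at the transition state of the methoxy member, 32%, is larger than that at the transition state of the cyano member, 24%. Inside the cyano member, at the transition state of the cyano member, C3-C1 is less advanced than C9-S6.

I move to the charges, starting at the diene ends. On the neighbouring carbon, the charge on C9 at the transition state of the cyano member, -0.25 e, is more positive than that at the transition state of the methoxy member, -0.32 e. At the remote end, the charge on C3 at the transition state of the methoxy member, -0.25 e, is more positive than that at the transition state of the cyano member, -0.28 e. I cross to the carbon-sulfur pair. At its carbon, the charge on C1 at the transition state of the methoxy member, -0.10 e, is more negative than that at the transition state of the cyano member, -0.05 e. At its sulfur, the charge on S6 at the transition state of the cyano member, 0.01 e, is more positive than that at the transition state of the methoxy member, -0.04 e.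

Where does the step end? In the ring, and the reaction energy in electronic energy between the separate, relaxed molecules of the two sides at ωB97M-V/def2-TZVP//B3LYP-D3(BJ)/def2-SVP in the gas phase for the cyano member, -40.1 kcal/mol, is lower than that for the methoxy member, -33.9 kcal/mol. I look at the barrier once again, and the barrier in electronic energy above the separated molecules at B3LYP-D3(BJ)/def2-SVP in the gas phase for the methoxy member, 7.8 kcal/mol, is higher than that for the cyano member, 5.0 kcal/mol.

And the charge on S6 beside the barrier?

In this pair the lower barrier in electronic energy above the separated molecules at ωB97M-V/def2-TZVP//B3LYP-D3(BJ)/def2-SVP in the gas phase goes with the more positive charge on S6 at the transition state.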